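The bonds to make and break can be read from the drawing, `C[C:4]([CH3:6])=[CH:2][CH-:1][N+:3]#[C:10]C(F)(F)F>>C[C:4](=[CH2:6])/[CH:2]=[CH:1]\[N:3]=[CH:10]\C(F)(F)F`: H6-C10 has to form and H6-C6 has to break. The step drawn here, read from left to right, is a [1,6] shift of hydrogen from a methyl group, cis to the dipole on the far carbon of the vinyl group, to the nitrile carbon of a C-vinyl nitrile ylide, giving a 2-azatriene.

The reactant is neutral overall, with a formal positive charge on N3 and a formal negative charge on C1, the carbon that stands between N3 and the vinyl carbon C2. N3 carries a triple bond to C10, and C10 bears a trifluoromethyl group and no hydrogen. C4, at the far end of the vinyl group, holds two methyl groups, and C6 is the carbon of the one that gives up H6. C6-C4 rises to a double bond, which makes a methylene end on C4. C4-C2 drops to a single bond. C2-C1 rises to a double bond. The product carries no formal charges. Its C10 bears the former H6 and the trifluoromethyl group and is doubly bonded to the nitrogen.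

Every barrier here is an electronic energy at B3LYP-D3(BJ)/def2-SVP; the zero of every barrier is the reactant at its lowest located minimum; nothing was optimised in a solvent model: the gas-phase geometries are kept, and the energy in such a model is computed on them as they are. This step has a barrier of 14.1 kcal/mol in the gas phase and one of 16.2 kcal/mol in a conductor-like polarizable continuum model of acetonitrile: a change of +2.1 kcal/mol. Across the 166 steps counted in this class, the shift of the barrier has +1.2 kcal/mol as its median and +0.8 kcal/mol to +1.5 kcal/mol as the span of eight in ten; this step, itself counted, lies above that span. With a further step of the class in view, the class's rule gives that step's barrier in the conductor-like model of acetonitrile as the one in the gas phase plus 1.2 kcal/mol; the margin on that is 0.4 kcal/mol, the span's greatest distance from the median; such a margin leaves the continuum model's own error aside. On the present step 14.1 kcal/mol plus 1.2 kcal/mol comes out at 15.3 kcal/mol; the barrier computed in the conductor-like model of acetonitrile is 16.2 kcal/mol, and that leaves 0.9 kcal/mol, outside the margin; the barrier in the gas phase, left as it is, lies 2.1 kcal/mol from the value computed in the conductor-like model of acetonitrile.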